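`N[c:2]1n[c:8](N)[nH:4][c:5]1N`

Notes to self on the ring contraction. The bonds change in a ring of four reacting atoms at the saddle point: C2, C5, N4 and C8. The starting material is `N[c:2]1n[c:8](N)[nH:4][c:5]1N`, a five-membered ring carrying three amino groups, one each on C2, C8 and C5, with the ring hydrogen on N4. The whole step as drawn is `N[c:2]1n[c:8](N)[nH:4][c:5]1N>>[H]/[N:4]=[C:5](\N)[C@@:2]1(N)N=[C:8]1N`.

Reading the structures forward: C8 is bonded to N4 in the reactant, and N4 is bonded to C5. The bond N4-C8 breaks, which opens the five-membered ring. The bond C8-C2 forms, and with the unlabelled ring nitrogen already bridging C2 and C8, that closes a three-membered ring in `[H]/[N:4]=[C:5](\N)[C@@:2]1(N)N=[C:8]1N`. C2 ends up with four single bonds: to its amino group, to the ring nitrogen, to C8 and to C5. C5 now hangs outside the small ring, still holding its amino group, and N4 keeps its hydrogen. In the drawn product C5-C2 drops to a single bond and N4-C5 rises to a double bond.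

Questions to carry along. How high is the barrier for a step that swaps a five-membered ring for a three-membered one? How does the number differ from one level of theory to another, when the saddle point and both minima stay as optimised at the geometry's own level?

Convention for the energies: what follows is electronic energy at B3LYP-D3(BJ)/def2-SVP in the gas phase wherever nothing else is named, with each barrier counted from the minimum at the reactant end of the path.

On the optimised structures, the barrier in electronic energy above the minimum at the reactant end of the path in the gas phase, always with the saddle point and the minima on both sides as optimised at B3LYP-D3(BJ)/def2-SVP, comes to 76.6 kcal/mol at B3LYP-D3(BJ)/def2-SVP, 76.9 kcal/mol at B3LYP/def2-SVP, 79.1 kcal/mol at M06-2X/def2-TZVP and 78.4 kcal/mol at ωB97M-V/def2-TZVP.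

Next, the dispersion term by itself: at B3LYP-D3(BJ)/def2-SVP, in electronic energy, the D3(BJ) dispersion term moves the barrier, counted from the minimum at the reactant end of the path, by 0.3 kcal/mol, which counts as about the same.

Two single-point levels are still to go through. As for the barrier, going from B3LYP-D3(BJ)/def2-SVP to M06-2X/def2-TZVP//B3LYP-D3(BJ)/def2-SVP, in electronic energy in the gas phase, raises the barrier, counted from the minimum at the reactant end of the path, by 2.5 kcal/mol. This level also yields a reaction energy of 35.5 kcal/mol in electronic energy between the minima at the two ends of the path at M06-2X/def2-TZVP//B3LYP-D3(BJ)/def2-SVP in the gas phase. To set beside it, the geometry's own level has a reaction energy of 37.9 kcal/mol in electronic energy between the minima at the two ends of the path at B3LYP-D3(BJ)/def2-SVP in the gas phase.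

For the remaining level, going from B3LYP-D3(BJ)/def2-SVP to ωB97M-V/def2-TZVP//B3LYP-D3(BJ)/def2-SVP, in electronic energy in the gas phase, raises the barrier, counted from the minimum at the reactant end of the path, by 1.7 kcal/mol. The two ends of the path are then separated by a reaction energy of 35.8 kcal/mol in electronic energy between the minima at the two ends of the path at ωB97M-V/def2-TZVP//B3LYP-D3(BJ)/def2-SVP in the gas phase.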